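How high is the climb that turns these two open-chain molecules into one ring? The reaction as drawn is `FC(F)[C:7]#[N+:8][S-:1].FC(F)(F)[N:3]=[CH2:5]>>FC(F)[C:7]1=[N:8][S:1][CH2:5][N:3]1C(F)(F)F`. The step drawn here, read from left to right, is a 1,3-dipolar cycloaddition of a nitrile sulfide to an imine. Partner A is `FC(F)[C:7]#[N+:8][S-:1]`, which bears S1, C7 and N8, and partner B is `[CH2:5]=[N:3]C(F)(F)F`, which bears N3 and C5.

The product holds a five-membered ring with sulfur and two nitrogens in it. The drawing shows C7-N3 and S1-C5 as the two new bonds. Alongside them, C7-N8 drops to a double bond and N3-C5 drops to a single bond. S1 carries the formal negative charge and N8 the formal positive one. C7 holds a difluoromethyl group, N3 a trifluoromethyl group, and C5 is a methylene end. Which partner hands electrons to the other, and which one pays more to bend into shape?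

How long are the new bonds at the transition state? The optimised structure has 2.14 Å for C7-N3 and 2.63 Å for S1-C5 at the transition state, and it has a single imaginary frequency of 270i cm-1. The finished ring has C7-N3 at 1.41 Å at the product end of the path and S1-C5 at 1.85 Å.

How far has each new bond come? To put that in figures, by bond order is meant the Wiberg bond order in the IAO basis, by charge the IAO charge, at B3LYP-D3(BJ)/def2-SVP. C7-N3 has made 24% of its change in bond order at the transition state, and S1-C5 has made 30% of its change in bond order. The multiple bonds of the two partners show C7-N8 with a bond order of 2.23 and N3-C5 with a bond order of 1.62. Along the path the bonds change in one stage, and the saddle point is early.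

Which way does charge run? Partner A has given up 0.09 e of charge at the transition state, and partner B has taken up 0.09 e of charge at the transition state. At S1 the calculation has a charge of -0.05 e on S1 at the reactant end of the path, and next comes a charge of 0.05 e on S1 at the transition state.

Now for the energies: energies are given in free energy (low modes after Grimme, 1 atm) at ωB97M-V/def2-TZVP//B3LYP-D3(BJ)/def2-SVP in the gas phase, unless something else is named, and a barrier is counted from the complex of the two partners. And the orbitals? The gap from the HOMO of partner A to the LUMO of partner B at B3LYP-D3(BJ)/def2-SVP, 5.0 eV, is smaller than the gap from the HOMO of partner B to the LUMO of partner A at B3LYP-D3(BJ)/def2-SVP, 6.9 eV.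

What does bending each partner cost? The electronic distortion energy of partner B at B3LYP-D3(BJ)/def2-SVP in the gas phase, 4.2 kcal/mol, is smaller than that of partner A, 13.6 kcal/mol. The two bent partners then meet with an electronic interaction energy of -21.0 kcal/mol between the two distorted partners at the transition state at B3LYP-D3(BJ)/def2-SVP in the gas phase.

So how high is the climb from the opening? The step needs a barrier of 9.9 kcal/mol in free energy (low modes after Grimme, 1 atm) above the complex of the two partners at ωB97M-V/def2-TZVP//B3LYP-D3(BJ)/def2-SVP in the gas phase. Where does it end? It finishes with a -38.3 kcal/mol reaction energy in free energy (low modes after Grimme, 1 atm) between the minima at the two ends of the path at ωB97M-V/def2-TZVP//B3LYP-D3(BJ)/def2-SVP in the gas phase.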